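The bonds to be made and broken can be read off the labelled reaction `O=c1o[cH:2][cH:7][cH:4][c:8]1F.COc1ccc([C:6]#[CH:1])cc1>>COc1ccc([C:6]2=[CH:1][C@H:2]3OC(=O)[C@:8]2(F)[CH:4]=[CH:7]3)cc1`. The step drawn here, read from left to right, is a Diels-Alder reaction of a 2-pyrone with an alkyne.

The pyrone `O=c1o[cH:2][cH:7][cH:4][c:8]1F` is a six-membered ring of five carbons and one oxygen. The ring oxygen is bonded to the carbonyl carbon on one side and to C2 on the other. From C2 the ring runs through C7 and C4 to C8, and C8 is bonded to the carbonyl carbon. C2, C7 and C4 each bear one hydrogen, and C8 bears the fluorine. These four carbons make up the diene, drawn with its double bonds at C7-C2 and C8-C4. The partner `[CH:1]#[C:6]c1ccc(OC)cc1` is a terminal alkyne: C1 bears one hydrogen, and C6 bears a phenyl ring with a methoxy group para to the alkyne.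

Two bonds form. C8-C6 joins the fluorine-bearing carbon to the aryl-bearing alkyne carbon, and C2-C1 joins the ring carbon next to oxygen to the alkyne carbon that bears hydrogen. No bond breaks in this step. C7-C2 drops to a single bond, C8-C4 drops to a single bond, and C4-C7 rises to a double bond. C6-C1 drops from a triple to a double bond. The product `COc1ccc([C:6]2=[CH:1][C@@H:2]3[CH:7]=[CH:4][C@@:8]2(F)C(=O)O3)cc1` is a bridged bicyclic lactone with a new six-membered carbon ring that holds two double bonds, and the ester link of the pyrone spans this ring from C2 to C8. C8 now bears the fluorine, the carbonyl carbon, C4 and C6; C2 bears hydrogen, the ring oxygen, C7 and C1.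

Electronic energies in the gas phase, barriers from the separated molecules; both levels on geometries from B3LYP-D3(BJ)/def2-SVP. -9.9 kcal/mol: by so much this step's barrier moves from B3LYP/def2-SVP, 23.6 kcal/mol, to B3LYP-D3(BJ)/def2-SVP, 13.7 kcal/mol. Its class, 163 steps computed alike, has a median of -9.9 kcal/mol for that change, with eight of ten from -11.0 kcal/mol to -8.7 kcal/mol: this step lies inside that span. A next step of this class computed alike: its barrier at B3LYP/def2-SVP plus the class's median, give or take 1.2 kcal/mol, is what to expect at B3LYP-D3(BJ)/def2-SVP: it held in eight of ten or more of these steps. On this step itself 23.6 kcal/mol with the median added gives 13.7 kcal/mol, 0.0 kcal/mol from the 13.7 kcal/mol at B3LYP-D3(BJ)/def2-SVP: within that allowance; taken as it is, the barrier at B3LYP/def2-SVP misses that at B3LYP-D3(BJ)/def2-SVP by 9.9 kcal/mol; this step is itself among the 163 steps counted. This step's barrier is better taken from ωB97M-V/def2-TZVP, which on the same geometries gives 20.7 kcal/mol.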